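`[H]/N=[C:5](C)\[C:8](O)=[C:7](\C)[O:9]C`

Which bonds have to be made and broken among C5, C7, C8 and O9 in `[H]/N=[C:5](C)\[C:8](O)=[C:7](\C)[O:9]C>>[H]/N=[C:5](/C)[O:9]C.C[C:7]#[C:8]O`? This step is classed by the bonds that change in it: a carbon-oxygen bond forms, a carbon-carbon bond breaks, a carbon-oxygen bond breaks and a carbon-carbon double bond becomes a triple bond; the other members are steps that start from one molecule, taken from a public data set and computed anew, that share this pattern. In the steps of one class the same bonds change and the same ones share an atom; the members have at most 10 non-hydrogen atoms.

What does the reactant hold at these atoms? The reactant `[H]/N=[C:5](C)\[C:8](O)=[C:7](\C)[O:9]C` is one open-chain molecule whose reacting carbons run C5, C8, C7. C5 is the carbon of an imine group with a hydrogen on its nitrogen, and it also bears a methyl group. C8 bears a hydroxyl group, with a single bond to C5 and a double bond to C7. C7 bears a methyl group and a methoxy group, whose oxygen is O9.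

What changes between these atoms? The methoxy group moves from C7 to C5: C5-O9 forms and C7-O9 breaks. C8-C5 breaks as well, which parts the molecule in two, and C8-C7 rises to a triple bond. At the saddle point the reacting atoms form a ring of four atoms.

What is new in the products? In `[H]/N=[C:5](/C)[O:9]C`, C5 bears the methoxy group where it bore C8. In `C[C:7]#[C:8]O`, the new triple bond has the methyl group at C7 and the hydroxyl group at C8.

The geometries come from B3LYP-D3(BJ)/def2-SVP; the barriers, electronic energies in the gas phase, count from the minimum at the reactant end of the path. 85.7 kcal/mol at B3LYP-D3(BJ)/def2-SVP, 87.8 kcal/mol at ωB97M-V/def2-TZVP: this step's barrier moves by +2.1 kcal/mol between the two. For that change the class's median is +0.3 kcal/mol over 87 steps computed alike; eight of ten lie between -4.0 kcal/mol and +4.1 kcal/mol; this step lies inside that span. The class's median move is small, +0.3 kcal/mol, so it is the allowance that counts; for a next step computed alike expect the barrier at ωB97M-V/def2-TZVP within 4.3 kcal/mol of its barrier at B3LYP-D3(BJ)/def2-SVP plus the class's median: eight of ten or more of the counted steps lay inside. If nothing is added, this step's barrier at B3LYP-D3(BJ)/def2-SVP is 2.1 kcal/mol off the one at ωB97M-V/def2-TZVP; with the median added the sum reads 86.0 kcal/mol and misses by 1.8 kcal/mol: within the allowance. This step is itself among the 87 steps counted.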